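What is the barrier of the step `COC(=O)C[N:1]=[N+:5]=[N-:6].c1cc([C:9]#[CH:7])ccn1>>COC(=O)C[n:1]1[n:5][n:6][cH:7][c:9]1-c1ccncc1`, and on what does the number depend? On the azide side, N1 carries a methylene group that bears the methyl ester, and N5 and N6 carry no substituent. On the alkyne side, C9 carries a pyridine ring and C7 carries only hydrogen. The step drawn here, read from left to right, is a 1,3-dipolar cycloaddition of an azide to an alkyne. Two new bonds form, N1-C9 and N6-C7, so the pyridine ring and the ester-bearing methylene come to stand on neighbouring atoms of the new ring.

The forecaster reasoned that the pyridine ring would lower the alkyne's unoccupied orbital and make the alkyne a better acceptor for the azide's filled orbital. It thought the ester group too remote from N1 to change the orbital gap much. The forecaster expected the pyridine ring beside N1 to offset part of that gain. It reasoned that trading one pi bond of each partner for two sigma bonds in a new ring should make the step exothermic. The forecaster expected the neighbouring groups to temper that release.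

What follows is electronic energy at ωB97M-V/def2-TZVP on geometries from B3LYP-D3(BJ)/def2-SVP in the gas phase, with each barrier counted from the separated molecules, wherever nothing else is named. The step meets a barrier of 19.1 kcal/mol above the separated molecules, in electronic energy at ωB97M-V/def2-TZVP//B3LYP-D3(BJ)/def2-SVP in the gas phase. The blind forecast of 24.0 kcal/mol for the barrier in electronic energy above the separated molecules at ωB97M-V/def2-TZVP//B3LYP-D3(BJ)/def2-SVP in the gas phase proved 4.9 kcal/mol too high.

The bare electronic energy is the start of a line of kinds of energy. Next comes a barrier of 19.8 kcal/mol above the separated molecules, in electronic energy with zero-point energy at ωB97M-V/def2-TZVP//B3LYP-D3(BJ)/def2-SVP in the gas phase. After it stands a barrier of 19.5 kcal/mol above the separated molecules, in enthalpy at ωB97M-V/def2-TZVP//B3LYP-D3(BJ)/def2-SVP in the gas phase. The free energy of activation is the difference in Gibbs free energy between the transition state and the chosen starting point, the quantity that enters the rate of the step. Taken harmonically, it comes to a barrier of 32.4 kcal/mol above the separated molecules, in free energy (harmonic, 1 atm) at ωB97M-V/def2-TZVP//B3LYP-D3(BJ)/def2-SVP in the gas phase. The low modes after Grimme give a barrier of 33.5 kcal/mol above the separated molecules, in free energy (low modes after Grimme, 1 atm) at ωB97M-V/def2-TZVP//B3LYP-D3(BJ)/def2-SVP in the gas phase. A change of standard state gives a barrier of 30.5 kcal/mol above the separated molecules, in free energy (harmonic, 1 M) at ωB97M-V/def2-TZVP//B3LYP-D3(BJ)/def2-SVP in the gas phase. The same change with the low modes after Grimme gives a barrier of 31.6 kcal/mol above the separated molecules, in free energy (low modes after Grimme, 1 M) at ωB97M-V/def2-TZVP//B3LYP-D3(BJ)/def2-SVP in the gas phase.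

The count can also start from the complex of the two partners. From that zero the step has a barrier of 25.6 kcal/mol above the complex of the two partners, in electronic energy at ωB97M-V/def2-TZVP//B3LYP-D3(BJ)/def2-SVP in the gas phase. The same zero gives a barrier of 26.6 kcal/mol above the complex of the two partners, in free energy (low modes after Grimme, 1 M) at ωB97M-V/def2-TZVP//B3LYP-D3(BJ)/def2-SVP in the gas phase. How far apart do the two zeros lie? Counted from the complex of the two partners the barrier in electronic energy at B3LYP-D3(BJ)/def2-SVP in the gas phase is 9.9 kcal/mol higher than counted from the separated molecules. One caution: in a basis of this size each partner borrows the other's basis functions once the two are close, which lowers the complex and the transition state by a few kcal/mol against the separated molecules (basis-set superposition).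

That leaves the place where the step leads. The path ends with a -67.6 kcal/mol reaction energy between the minima at the two ends of the path, in electronic energy at ωB97M-V/def2-TZVP//B3LYP-D3(BJ)/def2-SVP in the gas phase. It also shows a -64.2 kcal/mol reaction energy between the minima at the two ends of the path, in electronic energy at B3LYP-D3(BJ)/def2-SVP in the gas phase. The two sides show a -74.3 kcal/mol reaction energy between the separate, relaxed molecules of the two sides, in electronic energy at ωB97M-V/def2-TZVP//B3LYP-D3(BJ)/def2-SVP in the gas phase. The blind forecast of -60.0 kcal/mol for the reaction energy in electronic energy between the separate, relaxed molecules of the two sides at ωB97M-V/def2-TZVP//B3LYP-D3(BJ)/def2-SVP in the gas phase proved 14.3 kcal/mol too high.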